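`C[C@@H:2](c1ccccc1)/[CH:1]=[CH:4]\[CH:9]=[CH2:7]`

A: H2-C2 breaks and H2-C7 forms. That is the whole traffic in sigma bonds: the hydrogen H2 leaves the carbon C2, which carries the methyl group and the phenyl ring, and arrives at the terminal methylene carbon C7.

B: And the chain between them?

A: Read it off `C[C@@H:2](c1ccccc1)/[CH:1]=[CH:4]\[CH:9]=[CH2:7]>>C/[C:2](c1ccccc1)=[CH:1]\[CH:4]=[CH:9]/[CH3:7]`. C2-C1 rises to a double bond, C1-C4 drops to a single bond, C4-C9 rises to a double bond, C9-C7 drops to a single bond. The reactant `[CH2:7]=[CH:9]/[CH:4]=[CH:1]\[C@@H:2](C)c1ccccc1` turns into the product `[CH3:7]/[CH:9]=[CH:4]\[CH:1]=[C:2](/C)c1ccccc1`, and C7 ends as a methyl carbon.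

B: One molecule, one hydrogen, one saddle point. How high is it, and counted from where?

A: Conventions come before any energy: the level is ωB97M-V/def2-TZVP//B3LYP-D3(BJ)/def2-SVP in the gas phase and the energies are given in electronic energy, unless something else is named; a barrier is counted from the reactant at its lowest located minimum.

B: Good. Then the number, please.

A: For this hydrogen shift the calculation gives a 37.0 kcal/mol barrier in electronic energy above the reactant at its lowest located minimum at ωB97M-V/def2-TZVP//B3LYP-D3(BJ)/def2-SVP in the gas phase.

B: The path from the saddle point ends in a minimum of its own on the reactant side. What does the climb look like from there?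

A: From that starting point the calculation gives a 34.5 kcal/mol barrier in electronic energy above the minimum at the reactant end of the path at ωB97M-V/def2-TZVP//B3LYP-D3(BJ)/def2-SVP in the gas phase.

B: So there are two zeros for one saddle point, and each number needs its zero quoted with it. Now keep the geometry and change the level. What does each one say?

A: As the calculations have it, on this one geometry the barrier in electronic energy above the reactant at its lowest located minimum in the gas phase comes to 32.6 kcal/mol at B3LYP-D3(BJ)/def2-SVP, 35.5 kcal/mol at B3LYP/6-31G(d), 33.6 kcal/mol at B3LYP-D3(BJ)/6-31G(d), 36.3 kcal/mol at M06-2X/def2-TZVP and 37.0 kcal/mol at ωB97M-V/def2-TZVP.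

B: Which shifts against the geometry's own level does that leave us with?

A: Three are worth stating. For one of the functionals on the other basis, going from B3LYP-D3(BJ)/def2-SVP to B3LYP/6-31G(d)//B3LYP-D3(BJ)/def2-SVP, in electronic energy in the gas phase, raises the barrier by 2.9 kcal/mol (this shift includes the effect of dropping the dispersion correction).

B: And the same with the dispersion correction kept?

A: There, going from B3LYP-D3(BJ)/def2-SVP to B3LYP-D3(BJ)/6-31G(d)//B3LYP-D3(BJ)/def2-SVP, in electronic energy in the gas phase, moves the barrier by 1.0 kcal/mol, which counts as about the same.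

B: And the remaining one?

A: By the calculation, going from B3LYP-D3(BJ)/def2-SVP to M06-2X/def2-TZVP//B3LYP-D3(BJ)/def2-SVP, in electronic energy in the gas phase, raises the barrier by 3.7 kcal/mol.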